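Read `[CH3:6][OH:7].CCC[N:8]=[C:5](C)C>>[CH2:6]=[O:7].CCC[NH:8][CH:5](C)C` and name the bonds you have to make, H6-C5 and H7-N8, and the bonds you have to break, H6-C6 and O7-H7. The step drawn here, read from left to right, is an uncatalysed transfer of two hydrogens from an alcohol to an imine. What is on the left? You have methanol, `[CH3:6][OH:7]`, with H7 on O7 and H6 as one of the three hydrogens on C6, and the imine `CCC[N:8]=[C:5](C)C`, whose N8 carries a propyl chain and whose C5 carries two methyl groups. What is on the right? You get formaldehyde, `[CH2:6]=[O:7]`, and the amine `CCC[NH:8][CH:5](C)C`. Where does each hydrogen go? H7 passes from O7 to N8, and H6 passes from C6 to C5. C6-O7 rises to a double bond, and C5-N8 drops to a single bond. What do the reacting atoms carry on the right? C6 has two hydrogens and O7 has none, while N8 has three neighbours and C5 has four.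

By reaction energy is meant the difference between the separate, relaxed molecules of the two sides; electronic energies in the gas phase are used throughout; only the level of the energy changes: the geometries are those of B3LYP-D3(BJ)/def2-SVP. At B3LYP-D3(BJ)/def2-SVP this step's reaction energy is 0.6 kcal/mol; at ωB97M-V/def2-TZVP it is 2.2 kcal/mol: the reaction energy shifts by +1.6 kcal/mol. Over 168 counted steps of this class, the median shift is +1.7 kcal/mol, with eight of ten between +0.2 kcal/mol and +2.8 kcal/mol; among those counted, this step lies inside that span. Given a further step of the class, add 1.7 kcal/mol to the value at B3LYP-D3(BJ)/def2-SVP, and the result estimates its reaction energy at ωB97M-V/def2-TZVP, allowing 1.5 kcal/mol, as far as that span reaches from the median; such a margin covers the move from one level to the other and says nothing of the error left at the second. Worked on this step, 0.6 kcal/mol plus 1.7 kcal/mol makes 2.3 kcal/mol, where ωB97M-V/def2-TZVP gives 2.2 kcal/mol; the difference, 0.1 kcal/mol, is inside the margin.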